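Start with what sits on the reacting atoms. The alkyne `Fc1ccc([C:4]#[CH:1])cc1` is terminal: C4 carries the aryl ring, with fluorine para to the triple bond, and C1 carries one hydrogen. The other partner, `Cl[B:7](Cl)[Cl:9]`, is a boron with three chlorines on it, and Cl9 is the chlorine that changes partners. The step as drawn is `Fc1ccc([C:4]#[CH:1])cc1.Cl[B:7](Cl)[Cl:9]>>Fc1ccc(/[C:4](=[CH:1]/[Cl:9])[B:7](Cl)Cl)cc1`.

Read the right-hand side against the left. Boron ends up on C4, the carbon with the ring, and chlorine ends up on C1, the carbon with the hydrogen. So C4-B7 forms, C1-Cl9 forms, and B7-Cl9 breaks. C4-C1 is drawn triple on the left and double on the right. Boron keeps its other two chlorines. The step drawn here, read from left to right, is a haloboration of an alkyne, boron and the halogen adding to one side over four centres.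

A chemist planning this step has three plain questions. What does it cost to reach the saddle point? How far does that number differ from level to level? And what is the energy difference between the two sides?

The saddle point and the minima on both sides were optimised at B3LYP-D3(BJ)/def2-SVP, and every other level here is a single point on those geometries. Here the level is B3LYP-D3(BJ)/def2-SVP in the gas phase, energies are told in electronic energy and a barrier is measured from the separated molecules, save where something else is named. On that footing the step faces a 15.7 kcal/mol barrier in electronic energy above the separated molecules at B3LYP-D3(BJ)/def2-SVP in the gas phase. Now the single points: the calculation arrives at a 21.9 kcal/mol barrier in electronic energy above the separated molecules at M06-2X/def2-TZVP//B3LYP-D3(BJ)/def2-SVP in the gas phase. The other single point brings a 20.5 kcal/mol barrier in electronic energy above the separated molecules at ωB97X-D/6-311+G(d,p)//B3LYP-D3(BJ)/def2-SVP in the gas phase.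

Now the two ends of the step. The optimised structures give a reaction energy that comes to -17.8 kcal/mol in electronic energy between the separate, relaxed molecules of the two sides at B3LYP-D3(BJ)/def2-SVP in the gas phase. The first single point returns a reaction energy that comes to -13.2 kcal/mol in electronic energy between the separate, relaxed molecules of the two sides at M06-2X/def2-TZVP//B3LYP-D3(BJ)/def2-SVP in the gas phase. The other one returns a reaction energy that comes to -15.6 kcal/mol in electronic energy between the separate, relaxed molecules of the two sides at ωB97X-D/6-311+G(d,p)//B3LYP-D3(BJ)/def2-SVP in the gas phase.

Back to the barrier, with each single point set beside the level of the geometry, in the same order. Set against B3LYP-D3(BJ)/def2-SVP, M06-2X/def2-TZVP//B3LYP-D3(BJ)/def2-SVP raises the barrier, counted from the separated molecules, by 6.2 kcal/mol; both barriers are in electronic energy in the gas phase. In the same terms, set against B3LYP-D3(BJ)/def2-SVP, ωB97X-D/6-311+G(d,p)//B3LYP-D3(BJ)/def2-SVP raises the barrier, counted from the separated molecules, by 4.8 kcal/mol; both barriers are in electronic energy in the gas phase.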